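The forecaster judged from the drawn structures alone that the first question should be which atoms meet. The reaction as drawn is `C1CC1[N+:6](=[CH2:1])[O-:8].CC(C)[C:4]#[C:2]C>>CC(C)[C:4]1=[C:2](C)[O:8][N:6](C2CC2)[CH2:1]1`. The step drawn here, read from left to right, is a 1,3-dipolar cycloaddition of a nitrone to an alkyne. Partner A is `[CH2:1]=[N+:6]([O-:8])C1CC1`, which bears C1, N6 and O8, and partner B is `C[C:2]#[C:4]C(C)C`, which bears C2 and C4. In partner A, C1 is an unsubstituted methylene end, N6 carries a cyclopropyl ring and the formal positive charge, and O8 bears the formal negative charge. In partner B, C2 carries a methyl group and C4 an isopropyl group, and these two carbons share a triple bond. Two bonds form, C1-C4 and O8-C2, and a five-membered ring closes. C1-N6 drops to a single bond. C4-C2, a triple bond in partner B, is the double bond of the product ring.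

The forecaster reasoned that no polarizing acceptor would lower the barrier on an alkyne with two alkyl groups. It expected the dipole's own orbitals to govern the interaction. The forecaster inferred that the lack of activation should set the height of the barrier. Turning to the geometry, the forecaster judged that the unsubstituted methylene at C1 should be accessible. It expected the isopropyl group on C4 to push back on the approach of C1, and that should stretch C1-C4 at the transition state. The two forming bonds were expected to be of comparable length, with O8-C2 slightly longer than C1-C4. The forecaster expected the saddle point to sit midway along the path, since the alkyne would have to bend and the step should be exothermic but not strongly so.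

The calculation locates a saddle point with a single imaginary frequency of 382i cm-1. The path runs in one stage. Both new bonds take part in the motion across the saddle point: of the stretching of the two forming bonds in the imaginary mode, C1-C4 makes up 65%. The optimised structure has a C1-C4 distance of 2.13 Å at the transition state, and the forecast of 2.22 Å for C1-C4 is 0.09 Å longer than the calculated value and counts as a hit. On the oxygen side of the ring, the saddle point shows an O8-C2 distance of 2.19 Å, and the forecast of 2.28 Å for O8-C2 is 0.09 Å longer than the calculated value and counts as a hit. The path ends with a C1-C4 distance of 1.52 Å at the product end of the path and an O8-C2 distance of 1.38 Å.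

By bond order is meant the Wiberg bond order in the IAO basis, by charge the IAO charge, at B3LYP-D3(BJ)/def2-SVP. The oxygen atom of partner A shows O8 with a charge of -0.52 e at the reactant end of the path and O8 with a charge of -0.46 e at the transition state. The methylene carbon of the same partner shows C1 with a charge of -0.25 e at the reactant end of the path and C1 with a charge of -0.19 e at the transition state. At the saddle point the structure carries C1-C4 with a bond order of 0.37 and O8-C2 with a bond order of 0.28. Within the bonds already present in the partners, the calculation has C1-N6 with a bond order of 1.37, C4-C2 with a bond order of 2.41 and N6-O8 with a bond order of 1.23. C1-C4 stands at 37% of its change in bond order, and O8-C2 stands at 27% of its change in bond order. The two forming bonds have made 32% of their change in bond order on average. On the position of the saddle point along the path, the blind forecast that the transition state would be central does not hold: the saddle point is early.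

The frontier orbitals of the separate partners offer a further view of the pair. Partner A has the HOMO of partner A at -6.1 eV at B3LYP-D3(BJ)/def2-SVP and the LUMO of partner A at -0.7 eV at B3LYP-D3(BJ)/def2-SVP. Partner B has the HOMO of partner B at -6.8 eV at B3LYP-D3(BJ)/def2-SVP and the LUMO of partner B at 1.2 eV at B3LYP-D3(BJ)/def2-SVP. The gap from the HOMO of partner A to the LUMO of partner B at B3LYP-D3(BJ)/def2-SVP, 7.4 eV, is larger than the gap from the HOMO of partner B to the LUMO of partner A at B3LYP-D3(BJ)/def2-SVP, 6.0 eV.

The remaining question is the energy of the step. What follows is electronic energy at ωB97M-V/def2-TZVP on geometries from B3LYP-D3(BJ)/def2-SVP in the gas phase, with each barrier counted from the complex of the two partners, wherever nothing else is named. The step as a whole comes to a -40.2 kcal/mol reaction energy in electronic energy between the minima at the two ends of the path at ωB97M-V/def2-TZVP//B3LYP-D3(BJ)/def2-SVP in the gas phase. At this level, the step is more exothermic than the forecaster expected. The climb to the saddle point was evaluated with several methods. One set of structures, the saddle point and the minima on both sides as optimised at B3LYP-D3(BJ)/def2-SVP, gives a barrier in electronic energy above the complex of the two partners in the gas phase of 17.0 kcal/mol at B3LYP-D3(BJ)/def2-SVP, 19.3 kcal/mol at B3LYP/6-31G(d), 21.2 kcal/mol at M06-2X/def2-TZVP, 15.5 kcal/mol at PBE0-D3(BJ)/def2-SVP and 20.0 kcal/mol at ωB97M-V/def2-TZVP. The blind forecast of 21.0 kcal/mol for the barrier in electronic energy above the complex of the two partners at ωB97M-V/def2-TZVP//B3LYP-D3(BJ)/def2-SVP in the gas phase lies 1.0 kcal/mol over the calculated value and counts as a hit.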